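Question: in the step `[H]/[N:4]=[CH:9]/[CH:7](N)[CH:3](C)[NH:1]C>>C/[N:1]=[CH:3]/C.N/[CH:7]=[CH:9]\[NH2:4]`, with N4-H1 to be made and N1-H1 and C3-C7 to be broken, what barrier does the calculation give, and where does that barrier stand among steps of its class? A hydrogen-nitrogen bond forms, a carbon-carbon bond breaks, a hydrogen-nitrogen bond breaks, a carbon-carbon single bond becomes a double bond, a carbon-nitrogen single bond becomes a double bond and a carbon-nitrogen double bond becomes a single bond: this step and the other members of its class, steps that start from one molecule, taken from a public data set and computed anew, share this pattern of bonds. Of a structure only the changing bonds, and which of them have an atom in common, decide on membership; 10 non-hydrogen atoms is the largest member's size.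

The reactant is one open-chain molecule with an imine at one end and a secondary amine at the other, linked through C7 and C3. N4 carries one hydrogen and is double-bonded to C9, which carries one hydrogen and is joined to C7. C7 bears an amino group and a hydrogen, C3 bears a methyl group and a hydrogen, and N1 bears a methyl group and H1. H1 leaves N1 for N4, and C3-C7 breaks, which cuts the chain into two molecules. At the saddle point the reacting atoms N1, H1, N4, C9, C7 and C3 form a ring of six atoms. C3-N1 rises to a double bond, C7-C9 rises to a double bond, and N4-C9 drops to a single bond. One product is a new imine, with its double bond between C3 and N1. The other is a diaminoethene, in which N4 is now an amino nitrogen holding the former H1, and the amino groups on C7 and C9 stand cis across the new double bond as drawn.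

Barriers from the minimum at the reactant end of the path, in electronic energy, in the gas phase, on geometries optimised at B3LYP-D3(BJ)/def2-SVP. The barrier of this step: 36.1 kcal/mol at M06-2X/def2-TZVP; 38.9 kcal/mol at ωB97M-V/def2-TZVP; the move, +2.8 kcal/mol. Among the 46 steps of its class computed alike the median move is +1.7 kcal/mol; between +1.1 kcal/mol and +2.3 kcal/mol lie eight of ten: this step lies over the upper end of that span. The barrier at ωB97M-V/def2-TZVP of a next step computed alike is estimated by its barrier at M06-2X/def2-TZVP with the class's median added, give or take 0.6 kcal/mol: it held in eight of ten or more of these steps. With nothing added this step's barriers at M06-2X/def2-TZVP and at ωB97M-V/def2-TZVP lie 2.8 kcal/mol apart; the sum with the median, 37.8 kcal/mol, is 1.1 kcal/mol off, outside the allowance. This step belongs to the 46 steps counted.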